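Start with the bonds: which ones, between which labelled atoms, have to be made and broken in `CC[C:3]#[N+:4][N-:8]C.C[C:9]#[CH:7]>>CC[c:3]1[n:4][n:8](C)[c:9](C)[cH:7]1`? The step drawn here, read from left to right, is a 1,3-dipolar cycloaddition of a nitrile imine to an alkyne. What do you have on the left? You have the nitrile imine `CC[C:3]#[N+:4][N-:8]C` and propyne, `[CH:7]#[C:9]C`. In the nitrile imine, C3 carries an ethyl group and a triple bond to N4, which bears the formal positive charge; N8, bonded to N4, bears the formal negative charge and a methyl group. In propyne, C7 is the terminal carbon with its hydrogen, and C9 carries a methyl group. On the right stands one molecule, the pyrazole `CC[c:3]1[cH:7][c:9](C)[n:8](C)[n:4]1`, with a ring of five atoms, C3, N4, N8, C9 and C7, and no formal charges. Which bonds are new on this side? They are C3-C7 and N8-C9. And the two triple bonds of the left side? On the right, the carbon-nitrogen pair and the carbon-carbon pair stand as ring bonds of the pyrazole.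

The comparison is of electronic energies in the gas phase; one set of geometries, optimised at B3LYP-D3(BJ)/def2-SVP, serves both levels; each reaction energy is taken between the separate, relaxed molecules of the two sides. For this step the calculation gives a reaction energy of -110.5 kcal/mol at B3LYP-D3(BJ)/def2-SVP and of -102.3 kcal/mol at B3LYP-D3(BJ)/def2-TZVP: a shift of +8.2 kcal/mol. For this class (384 counted steps), the shift has a median of +8.7 kcal/mol, eight of ten from +7.9 kcal/mol to +10.2 kcal/mol; this step is among those counted and lies inside that span. As to a further step of the class, its reaction energy at B3LYP-D3(BJ)/def2-SVP plus 8.7 kcal/mol stands for the one at B3LYP-D3(BJ)/def2-TZVP, with a margin of 1.5 kcal/mol, as far as that span reaches from the median; that margin is on the change of level alone. Worked on this step, -110.5 kcal/mol plus 8.7 kcal/mol makes -101.8 kcal/mol; the calculation at B3LYP-D3(BJ)/def2-TZVP has -102.3 kcal/mol, a gap of 0.5 kcal/mol, inside the margin.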